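I start with what is on the page. In `Fc1ccccc1[C:1]#[N+:2][S-:8]`, C1 carries a benzene ring, and that ring has a fluorine on the carbon next to the point of attachment. C1 is triple-bonded to N2, N2 bears the formal plus charge, and S8 at the end of the chain bears the formal minus charge. The partner, `CC(=O)[C:5]#[CH:6]`, is a short alkyne: C5 carries the acetyl group, and C6 at the other end of the triple bond carries a hydrogen. The two ends of the alkyne carry different groups, and the two ends of the other partner are C1 and S8. Written out, the step is `Fc1ccccc1[C:1]#[N+:2][S-:8].CC(=O)[C:5]#[CH:6]>>CC(=O)[c:5]1[c:1](-c2ccccc2F)[n:2][s:8][cH:6]1`.

The step drawn here, read from left to right, is a 1,3-dipolar cycloaddition of a nitrile sulfide to an alkyne.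

Two bonds form, C1-C5 and S8-C6. The drawing pairs C1 with C5, the carbon with the acetyl group, and S8 with C6, the carbon with the hydrogen. The drawn product has a five-membered ring. On the right, the acetyl group stays on C5, the fluorinated ring stays on C1, and C6 still carries its hydrogen. The acetyl group and the fluorinated ring are themselves untouched in the drawing. C1-N2 and C5-C6, each a triple bond on the left, are ring bonds on the right. The formal charges on N2 and S8 are gone in the drawn product.

Bond orders are Wiberg bond orders in the IAO basis. Unless something else is named, an energy here is an electronic energy at B3LYP-D3(BJ)/def2-SVP in the gas phase, and a barrier is counted from the complex of the two partners.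

Take the atom pairs that must join, C1 with C5 and S8 with C6: 24% into the stretch of the path in which the bonds change, the electronic energy at B3LYP-D3(BJ)/def2-SVP in the gas phase stands at 10.0 kcal/mol above the complex of the two partners; C1-C5 is 2.52 Å long (bond order 0.12), S8-C6 is 2.54 Å long (0.27).

How high is the top of the climb? The climb comes out as a barrier in electronic energy above the complex of the two partners at B3LYP-D3(BJ)/def2-SVP in the gas phase that comes to 10.4 kcal/mol. Right beside it stands a barrier in electronic energy above the complex of the two partners at ωB97M-V/def2-TZVP//B3LYP-D3(BJ)/def2-SVP in the gas phase that comes to 11.9 kcal/mol.

Where does the transition state lie? The transition state comes at 30% of the stretch of the path in which the bonds change. Judged by how far the bond changes have come, the transition state is early.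

How many stages does the path run through? The path runs in one stage.

Where along the stretch does each new bond reach the middle of its change? C1-C5 reaches half of its change at 58% of the stretch of the path in which the bonds change, and S8-C6 reaches half of its change at 51% of that stretch.

Back to C1 with C5 and S8 with C6: 100% into the stretch of the path in which the bonds change, the electronic energy at B3LYP-D3(BJ)/def2-SVP in the gas phase stands at 59.2 kcal/mol below the complex of the two partners; C1-C5 is 1.47 Å long (bond order 1.18), S8-C6 is 1.78 Å long (1.17).

The point at 100% of that stretch is not the path's end: its energy stands 13.3 kcal/mol above the minimum at the product end of the path. The calculation gives a reaction energy of -72.5 kcal/mol in electronic energy between the minima at the two ends of the path at B3LYP-D3(BJ)/def2-SVP in the gas phase. This step's reaction energy is better taken from ωB97M-V/def2-TZVP, which on the same geometries gives -82.2 kcal/mol.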